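Which bonds change between which atoms in the step `C[CH:8]=[CH2:7].C=[C:5](C)[CH:2]=O>>C=[C:5](C)[C@@H:8](C)[CH2:7][CH:2]=O`, and what barrier belongs to it?

The first molecule is propene, `C[CH:8]=[CH2:7]`: C8 carries a methyl group and one hydrogen, C7 is a methylene end with two hydrogens, and a double bond joins C8 to C7. The second molecule is methacrolein, `C=[C:5](C)[CH:2]=O`: C5 carries a methyl group and a methylene end joined to it by a double bond, and a single bond links C5 to C2, the carbon of the formyl group, which carries one hydrogen and the oxygen. The steps of its class are taken from two public data sets and computed anew: those in which the same pattern of bonds between the same elements forms, breaks and changes in order.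

Four bonds between these labelled atoms change. C5-C8 forms, joining the methyl-bearing carbon of methacrolein to the methyl-bearing alkene carbon of propene. C2-C7 forms, joining the formyl carbon to the methylene end of propene. C5-C2 breaks, which parts the formyl group from C5. C8-C7 drops to a single bond. The double bond from C5 to its methylene end and the carbon-oxygen double bond at C2 stand as drawn on both sides of the arrow. At the saddle point, C5, C8, C7 and C2 form a ring of four atoms.

In the product, `C=[C:5](C)[C@@H:8](C)[CH2:7][CH:2]=O`, the two carbons of propene stand in the chain between C5 and C2. C5 now bears C8 in place of the formyl group, C8 is a stereocentre with its configuration as drawn, and C7 is a methylene group that bears the formyl group.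

Gas phase, electronic energies, barriers from the separated molecules; the geometries come from B3LYP-D3(BJ)/def2-SVP. This step's barrier reads 65.5 kcal/mol at M06-2X/def2-TZVP and 66.1 kcal/mol at ωB97M-V/def2-TZVP, a move by +0.6 kcal/mol. Over 189 steps of the class, computed alike, that change has a median of +0.1 kcal/mol; its middle eight tenths run from -1.0 kcal/mol to +1.5 kcal/mol: this step lies inside that span. Between M06-2X/def2-TZVP and ωB97M-V/def2-TZVP the class's median move is small, +0.1 kcal/mol: on a next step of this class computed alike it is the allowance that counts: 1.4 kcal/mol around the barrier at M06-2X/def2-TZVP with the median added, as in eight of ten or more of these steps. For this step too the sum came within the allowance: 65.6 kcal/mol, 0.5 kcal/mol from its barrier at ωB97M-V/def2-TZVP; without the median added the miss is 0.6 kcal/mol; this step is one of the 189 steps counted.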